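Two dienes meet the same carbonyl partner, acetaldehyde, `C[CH:6]=[O:4]`. In the chloro member the diene `C/[CH:5]=[CH:3]/[CH:9]=[CH:1]/Cl` carries a chlorine atom on C1; in the methoxy member the diene `C/[CH:5]=[CH:3]/[CH:9]=[CH:1]/OC` carries a methoxy group there. The other terminus, C5, carries a methyl group in both, and C6 of the aldehyde carries one too. The group that varies therefore sits directly on an atom that gains a bond.

Which bonds are involved? C1-O4 forms at one end and C5-C6 forms at the other, closing a six-membered ring. C3-C9 rises to a double bond, while C5-C3, C9-C1 and C6-O4 each drop to a single bond.

What should the change do to the barrier? The forecaster judged that the reaction would be governed by how electron-rich the diene was. The forecaster reasoned that the methoxy group would pile electron density onto C5 for the attack on C6. It expected the chlorine atom to donate only weakly and to withdraw inductively, leaving a diene that would be less nucleophilic. The forecaster concluded that the methoxy member would have the lower barrier, and it guessed a size for the gap.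

What follows is electronic energy at ωB97M-V/def2-TZVP on geometries from B3LYP-D3(BJ)/def2-SVP in the gas phase wherever nothing else is named, with each barrier counted from the separated molecules. The blind forecast that the methoxy member would have the lower barrier holds: the barrier in electronic energy above the separated molecules at ωB97M-V/def2-TZVP//B3LYP-D3(BJ)/def2-SVP in the gas phase for the methoxy member, 20.2 kcal/mol, is lower than that for the chloro member, 26.4 kcal/mol. On the size of the gap, the blind forecast of 6.0 kcal/mol for the gap by which the methoxy member would lie below the other, both barriers taken in electronic energy above the separated molecules at ωB97M-V/def2-TZVP//B3LYP-D3(BJ)/def2-SVP in the gas phase, came out 0.2 kcal/mol too small, which counts as a hit.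

How do the two barriers compare in the calculation? With chlorine on C1, the barrier in electronic energy above the separated molecules at ωB97M-V/def2-TZVP//B3LYP-D3(BJ)/def2-SVP in the gas phase of the chloro member lies 6.2 kcal/mol above that of the methoxy member. Beside that stands a second pair of barriers: the barrier in electronic energy above the separated molecules at B3LYP-D3(BJ)/def2-SVP in the gas phase for the chloro member, 21.9 kcal/mol, is higher than that for the methoxy member, 15.8 kcal/mol.

What happens to the forming bonds at each transition state? By bond order is meant the Wiberg bond order in the IAO basis, by charge the IAO charge, at B3LYP-D3(BJ)/def2-SVP. The group sits on C1. The bond to ask about next is C1-O4, which forms at that carbon, and its partner is C5-C6. At the transition state of the methoxy member, C1-O4 is less advanced than C5-C6, and C5-C6 is further along than C1-O4 at the transition state of the chloro member.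

How evenly do the two members change their bonds? Here the calculation finds that the synchronicity at the transition state of the chloro member, 0.80, is larger than that at the transition state of the methoxy member, 0.73.

What of the overall progress, and of C5 and C6? The two members are about the same in the mean share of their change in bond order that the two forming bonds have made, the charge on C5 and the charge on C6, all at the transition state.

Where does the step end? By the calculation, the reaction energy in electronic energy between the separate, relaxed molecules of the two sides at ωB97M-V/def2-TZVP//B3LYP-D3(BJ)/def2-SVP in the gas phase for the methoxy member, -27.0 kcal/mol, and that for the chloro member, -27.2 kcal/mol, are about the same.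

That leaves C1 and O4, the two atoms of the other new bond. For the carbon, the computed structures show that the charge on C1 at the transition state of the methoxy member, 0.20 e, is more positive than that at the transition state of the chloro member, -0.01 e. On the oxygen end, the charge on O4 at the transition state of the methoxy member, -0.51 e, is more negative than that at the transition state of the chloro member, -0.46 e.

Does the charge on O4 go along with the barrier in this pair?

In this pair the lower barrier in electronic energy above the separated molecules at ωB97M-V/def2-TZVP//B3LYP-D3(BJ)/def2-SVP in the gas phase goes with the more negative charge on O4 at the transition state.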